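`CC(C)(C)[N+:5](=[CH2:8])[O-:2].CS[C:3]#[C:6]C`

A tert-butyl group sits on the nitrogen N5 of the nitrone `[CH2:8]=[N+:5]([O-:2])C(C)(C)C`, which also bears the oxygen O2 and is doubly bonded to the methylene end C8; in the alkyne `C[C:6]#[C:3]SC`, a methylthio group sits on C3 and a methyl group on C6. The step as drawn is `CC(C)(C)[N+:5](=[CH2:8])[O-:2].CS[C:3]#[C:6]C>>CS[C:3]1=[C:6](C)[O:2][N:5](C(C)(C)C)[CH2:8]1`. The step drawn here, read from left to right, is a 1,3-dipolar cycloaddition of a nitrone to an alkyne. The nitrone carries a formal positive charge on N5 and a formal negative charge on O2, and the molecule as a whole is neutral. The alkyne has no formal charges, and its triple bond C3-C6 joins two carbons that carry no hydrogen. The product `CS[C:3]1=[C:6](C)[O:2][N:5](C(C)(C)C)[CH2:8]1` is one neutral molecule with a five-membered ring made of O2, N5, C8, C3 and C6. Two bonds are new on the product side: C8-C3 joins the methylene carbon of the nitrone to the sulfur-bearing alkyne carbon, and O2-C6 joins the nitrone oxygen to the methyl-bearing alkyne carbon. The double bond C8-N5 drops to a single bond, and C3-C6 is drawn as a double bond in the product, the one double bond of the ring. The formal charges on N5 and O2 are gone. Only the level of the energy changes: the geometries are those of B3LYP-D3(BJ)/def2-SVP; electronic energies in the gas phase are used throughout; a reaction energy is the difference between the separate, relaxed molecules of the two sides. At B3LYP-D3(BJ)/def2-SVP this step's reaction energy is -50.7 kcal/mol; at B3LYP-D3(BJ)/def2-TZVP it is -43.5 kcal/mol, a shift of +7.2 kcal/mol. Among the 416 steps counted for this class, the median shift is +7.6 kcal/mol, with eight of ten between +6.4 kcal/mol and +8.9 kcal/mol; this step, one of those counted, lies inside that span. For a further step in this class, its reaction energy at B3LYP-D3(BJ)/def2-SVP plus 7.6 kcal/mol stands for the one at B3LYP-D3(BJ)/def2-TZVP, give or take 1.3 kcal/mol (how far the span above reaches from its median); it is the shift's spread that the margin measures: how near either level comes to the true value is another matter. Applied to this step, the rule turns -50.7 kcal/mol into -43.1 kcal/mol (plus 7.6 kcal/mol), against -43.5 kcal/mol at B3LYP-D3(BJ)/def2-TZVP; the difference, 0.4 kcal/mol, is inside the margin.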